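Look at the groups around the reacting atoms in `C[n:4]1[n:8][c:2](C2CC2)[o:1][c:9]1=O>>C[N-:4][N+:8]#[C:2]C1CC1.O=[C:9]=[O:1]`. A methyl group sits on N4, a cyclopropyl group sits on C2, and C9 carries a carbonyl oxygen that bears no label. As drawn, from left to right, this step is a loss of carbon dioxide from a 1,3,4-oxadiazol-2(3H)-one to a nitrile imine.

What is the reactant, atom by atom? It is a neutral five-membered ring, and you can walk round it: O1 is bonded to C2, C2 to N8, N8 to N4, N4 to C9, and C9 back to O1. Drawn with localised bonds, the ring has its double bond between C2 and N8, and C9 is the carbonyl carbon, flanked by N4 and O1. N8 carries no substituent: its neighbours are the ring atoms N4 and C2. O1 likewise has two ring neighbours and nothing else, C2 and C9.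

Which bonds have to go? Two bonds break: C2-O1 and N4-C9. They share no atom, and cutting both opens the ring into two pieces. One piece holds C9 and O1 with the carbonyl oxygen; the other holds C2, N8 and N4.

What is new in the products? C9-O1 rises to a double bond, and C9 now bears two double bonds to oxygen in carbon dioxide. C2-N8 rises to a triple bond, with a positive charge drawn on N8. N4, still holding its methyl group, now bears a negative charge, and C2 keeps its cyclopropyl group.

Gas phase, electronic energies, barriers from the reactant at its lowest located minimum; the geometries come from B3LYP-D3(BJ)/def2-SVP. From B3LYP/def2-SVP to B3LYP-D3(BJ)/def2-SVP this step's barrier goes from 52.4 kcal/mol to 52.3 kcal/mol: by -0.1 kcal/mol. That move has a median of +0.1 kcal/mol in its class (83 steps computed alike) and runs from -0.2 kcal/mol to +0.2 kcal/mol in eight of ten: this step lies inside that span. The class's median move, +0.1 kcal/mol, is small: what counts on a next step of this class computed alike is the allowance: the barrier at B3LYP/def2-SVP with the median added came within 0.3 kcal/mol of the barrier at B3LYP-D3(BJ)/def2-SVP in eight of ten or more of these steps. For this step too the sum came within the allowance: 52.5 kcal/mol, 0.2 kcal/mol from its barrier at B3LYP-D3(BJ)/def2-SVP; with nothing added the two barriers lie 0.1 kcal/mol apart; this step is one of the 83 steps counted.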